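`CCC[C@@:8]1(C)[CH2:9][C:3](=O)[O:5]1`

Notes to self on one swap at one carbon. The propyl group on C8 of `CCC[C@@]1(C)CC(=O)O1` becomes a 4-pyridyl group in `C[C@@]1(c2ccncc2)CC(=O)O1`, and nothing else differs. The propyl group is a chain of three carbons joined through its end carbon. The 4-pyridyl group is joined through the ring carbon across from the ring nitrogen.

Where does the swap sit relative to the reacting atoms? Right on one of them. The propyl member runs as `CCC[C@@:8]1(C)[CH2:9][C:3](=O)[O:5]1>>CCC[C:8](C)=[CH2:9].O=[C:3]=[O:5]`, and the 4-pyridyl member has the same labels. Each reactant holds a ring of four atoms. C8 has four neighbours in the reactant: O5, C9, the methyl and the varied group. C8-O5 breaks, and C9-C3 breaks. C9-C8 rises to a double bond. O5-C3 rises to a double bond as well, and carbon dioxide leaves. The varied group stays on C8 and ends up on the alkene, `C=C(C)CCC` in one member and `C=C(C)c1ccncc1` in the other.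

Open questions: what happens to the barrier, which bond responds, what happens to the charge on C8, and where does the step end?

Convention for these notes: the level is ωB97M-V/def2-TZVP//B3LYP-D3(BJ)/def2-SVP in the gas phase and the energies are given in electronic energy, unless something else is named; a barrier is counted from the reactant at its lowest located minimum. In the calculation, from the propyl member to the 4-pyridyl member the barrier in electronic energy above the reactant at its lowest located minimum at ωB97M-V/def2-TZVP//B3LYP-D3(BJ)/def2-SVP in the gas phase goes up by 1.5 kcal/mol, from 38.0 kcal/mol to 39.5 kcal/mol.

Now the two saddle points. For everything on bonds and charges, the bond orders are of Wiberg's kind, in the IAO basis and the charges are IAO charges, at B3LYP-D3(BJ)/def2-SVP. The group stands on C8. The bond to ask about next is C8-O5, set beside C9-C3. Which of the two has come further in each member? C8-O5 is further along than C9-C3 at the transition state of the propyl member, and at the transition state of the 4-pyridyl member, C8-O5 is further along than C9-C3. And where on the path does each saddle point lie? The transition state is central in both members. Going through the remaining atoms and the bond changes, the two members are about the same in the mean share of their change in bond order that the two breaking bonds have made, the charge on C9, the charge on O5, the charge on C3 and the synchronicity, all at the transition state.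

That leaves C8 itself, the atom carrying the swapped group. How much positive charge does it hold at the saddle point? The charge on C8 at the transition state of the propyl member, 0.28 e, is more positive than that at the transition state of the 4-pyridyl member, 0.25 e.

Where does the step end, with the alkene and carbon dioxide apart? The reaction energy in electronic energy between the separate, relaxed molecules of the two sides at ωB97M-V/def2-TZVP//B3LYP-D3(BJ)/def2-SVP in the gas phase for the 4-pyridyl member, -7.5 kcal/mol, is lower than that for the propyl member, -5.1 kcal/mol.

One more look at the two barriers, this time from the geometry stage of the calculation. The barrier in electronic energy above the reactant at its lowest located minimum at B3LYP-D3(BJ)/def2-SVP in the gas phase for the propyl member, 33.5 kcal/mol, and that for the 4-pyridyl member, 33.8 kcal/mol, are about the same.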